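Which groups sit on the reacting atoms? The drawing of the step holds the answer: `[H]/N=[CH:7]\[CH2:1]C/[C:8](O)=[N:5]\[H]>>[H]/N=[CH:7]\[NH:5][C:8]1(O)C[CH2:1]1`. Sorted by what happens to the bonds, this step stands with steps that start from one molecule, from a public data set, recomputed alike, in which likewise a carbon-carbon bond forms, a carbon-nitrogen bond forms, a carbon-carbon bond breaks and a carbon-nitrogen double bond becomes a single bond. For the class it counts which bonds change and which of them share an atom, nothing else in the molecule; no member has more than 10 non-hydrogen atoms.

What does the reactant carry at those atoms? It is one open chain of four carbons, C7, C1, an unlabelled methylene and C8, with a nitrogen at each end. C7 carries one hydrogen and a double bond to a nitrogen that bears a hydrogen. C1 is a methylene between C7 and the unlabelled methylene. C8 carries a hydroxyl group and a double bond to N5, and N5 bears one hydrogen.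

Which bonds change? C1-C7 breaks, which opens the carbon chain between those two atoms. C1-C8 forms. C7-N5 forms. C8-N5 drops to a single bond. At the saddle point the reacting atoms form a ring of four atoms.

What is new in the product? It is a cyclopropane with a ring of three carbons: C1, C8 and the unlabelled methylene. C8 is now a ring carbon bearing the hydroxyl group and N5. N5 bears one hydrogen and links C8 to C7. C7 now bears N5 in place of C1.

Geometries from B3LYP-D3(BJ)/def2-SVP; on them electronic energies in the gas phase, barriers from the minimum at the reactant end of the path. This step's barrier is 94.8 kcal/mol at M06-2X/def2-TZVP and 96.0 kcal/mol at ωB97M-V/def2-TZVP: it moves by +1.2 kcal/mol. Its class, 101 steps computed alike, has a median of +0.7 kcal/mol for that change, with eight of ten from -1.2 kcal/mol to +2.2 kcal/mol: this step lies inside that span. Here the allowance outweighs the class's median move, +0.7 kcal/mol; the barrier at ωB97M-V/def2-TZVP of a next step computed alike is estimated by its barrier at M06-2X/def2-TZVP with the class's median added, give or take 1.9 kcal/mol: eight of ten or more of the counted steps lay inside. Left as it stands, this step's 94.8 kcal/mol at M06-2X/def2-TZVP lies 1.2 kcal/mol from its barrier at ωB97M-V/def2-TZVP; the sum with the median, 95.5 kcal/mol, is 0.5 kcal/mol off, within the allowance. This step is one of the 101 steps counted.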